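Here is the problem for today: `[CH2:6]=[CH2:8].[H]/N=[C:1]1/NC(=O)[CH:9]1[OH:2]>>[H]/N=[C:1](/NC(=O)[CH:9]=[O:2])[CH2:8][CH3:6]`. Energies are given in electronic energy at B3LYP-D3/TZVP in the gas phase, unless something else is named, and a barrier is counted from the separate reactants, each as the data set optimised it on its own. The energies are the RGD1 data set's own, at B3LYP-D3/TZVP; the set assigned the saddle point to this reaction with a trained classifier and reports no path followed from it at a DFT level; bond orders and charges are ours, at B3LYP-D3(BJ)/def2-SVP on the data set's geometries. How high is the barrier, and how long are the four forming and breaking bonds at the transition state?

Begin with the drawn structures, as you always do. One reactant is `[CH2:6]=[CH2:8]`, two methylene carbons, C6 and C8, joined by a double bond. The other is `[H]/N=[C:1]1/NC(=O)[CH:9]1[OH:2]`, a ring of four atoms. In that ring C1 carries the exocyclic imine nitrogen, and C9 carries the hydroxyl group, O2 with H2 on it. C1 and C9 are ring neighbours. Now look at the product, `[H]/N=[C:1](\[CH2:8][CH3:6])NC(=O)[CH:9]=[O:2]`. It is one open chain. Where did the ring go? C1-C9 breaks, so the ring of four atoms is opened. What hangs on C1 now? An ethyl group: C8-C1 forms, and C6-H2 forms at the outer carbon. The hydrogen comes from the hydroxyl group, so O2-H2 breaks. That leaves C9 as an aldehyde carbon, where C9-O2 rises to a double bond, while C8-C6 drops to a single bond.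

Count the atoms that take part: C1, C9, O2, H2, C6, C8. You can join them in a closed loop, and the reacting atoms form a ring of six atoms at the transition state. So what do the distances in that ring come to? The calculation gives C6-H2 at 1.29 Å and C8-C1 at 2.27 Å and O2-H2 at 1.27 Å and C1-C9 at 2.11 Å at the transition state.

How far has each bond come at that one picture? You need a yardstick for this: the bond orders are of Wiberg's kind, in the IAO basis and the charges are IAO charges, at B3LYP-D3(BJ)/def2-SVP on the data set's geometries. For the two breaking bonds the calculation finds that O2-H2 has made 56% of its change in bond order at the transition state, and C1-C9 has made 57% of its change in bond order. At the transition state, C1-C9 and O2-H2 are about equally far along. For the two forming bonds, C6-H2 has made 50% of its change in bond order at the transition state, and C8-C1 has made 36% of its change in bond order. And the ring as a whole? On the average, the four forming and breaking bonds have made 50% of their change in bond order on average, and the calculation gives a synchronicity of 0.91 at the transition state. The transition state is central.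

Do the two bonds that only change order take part as well? The calculation gives a bond order of 1.44 for C9-O2 at the transition state and a bond order of 1.40 for C8-C6.

Now the energies. What does it cost to reach this saddle point? The calculation gives a barrier of 51.0 kcal/mol in electronic energy at B3LYP-D3/TZVP in the gas phase (above the separate reactants, each as the data set optimised it on its own). Where does the product stand? The calculation gives a reaction energy of -41.0 kcal/mol in electronic energy at B3LYP-D3/TZVP in the gas phase (between the molecules of the two sides, each as the data set optimised it on its own). And the way back? For that direction the calculation gives a reverse barrier of 92.1 kcal/mol in electronic energy at B3LYP-D3/TZVP in the gas phase (above the product as the data set optimised it on its own).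

Answer: a barrier of 51.0 kcal/mol in electronic energy at B3LYP-D3/TZVP in the gas phase (above the separate reactants, each as the data set optimised it on its own); C6-H2 at 1.29 Å and C8-C1 at 2.27 Å and O2-H2 at 1.27 Å and C1-C9 at 2.11 Å at the transition state. A second calculation, at the more reliable ωB97M-V/def2-TZVP//B3LYP-D3(BJ)/def2-SVP and with each molecule at its lowest located minimum, gives this step a forward barrier of 59.8 kcal/mol.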